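`C[N:8]=[C:7]=O.O[CH:5]=[O:6]`

As drawn, a methyl group sits on N8 of methyl isocyanate, and a hydroxyl group and a hydrogen sit on C5 of formic acid: `C[N:8]=[C:7]=O.O[CH:5]=[O:6]>>C[N:8]1[C:7](=O)[O:6][C@@H:5]1O`. What changes in this step is this: a carbon-nitrogen bond forms, a carbon-oxygen bond forms, a carbon-nitrogen double bond becomes a single bond and a carbon-oxygen double bond becomes a single bond; the class of this step holds steps that start from two molecules, taken from a public data set and computed anew, that share one pattern of such changes with it. In the steps of one class the same bonds change and the same ones share an atom; the members have at most 9 non-hydrogen atoms. In the isocyanate, C7 stands between two double bonds, one to N8 and one to a terminal oxygen, and it bears no further group. O6 is the carbonyl oxygen of the acid, joined to C5 by a double bond. The step pairs the carbon-nitrogen double bond of one molecule with the carbon-oxygen double bond of the other. N8-C5 forms as a new bond between the nitrogen of the isocyanate and the carbonyl carbon of the acid, and C7-O6 forms as a new bond between the isocyanate carbon and the carbonyl oxygen. C5-O6 drops to a single bond, and N8-C7 drops to a single bond. At the saddle point the reacting atoms N8, C7, O6 and C5 form a ring of four atoms. The product is a four-membered ring in which N8 bears the methyl group, C7 bears a double bond to oxygen, and C5, drawn with a defined configuration, bears a hydrogen and the hydroxyl group. Measured from the separated molecules, the two barriers share one level, B3LYP-D3(BJ)/def2-SVP in the gas phase, which also gave geometries and harmonic frequencies; in this class two molecules meet at the saddle point. The energy that vibrations keep at absolute zero, the zero-point energy, differs between starting point and saddle point: that difference is added to the electronic barrier. For this step the calculation gives 30.6 kcal/mol in electronic energy and 31.8 kcal/mol with zero-point energy: its correction is +1.2 kcal/mol. 46 steps of the class are counted: their median correction is +1.6 kcal/mol, and four of five run from +0.9 kcal/mol to +2.3 kcal/mol; this step's correction lies inside that range. To estimate a further step of this class, add 1.6 kcal/mol to its electronic barrier and expect to be within 0.7 kcal/mol, as for at least four in five counted steps. Here: 32.2 kcal/mol by the sum, 31.8 kcal/mol by the calculation: 0.4 kcal/mol apart, inside the margin.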